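The bonds to read in `CC(=O)N(C)c1ccccc1[C:4]1=[CH:3][C:7](=[O:6])[C:5](=[O:10])[O:1]1>>CC(=O)N(C)c1ccccc1[C:4]([CH:3]=[C:7]=[O:6])=[O:1].[C-:5]#[O+:10]` are O1-C5 and C5-C7. As drawn, from left to right, this step is a loss of carbon monoxide from a furan-2,3-dione to an alpha-oxoketene.

Both of those bonds end on C5, and both break in this step. No pair of atoms that is unbonded in the reactant is bonded in the products, so the product side holds no new link, only changed bond orders along links already drawn. The reactant side is one molecule, built around a five-membered ring. In that ring O1 is the ring oxygen, C5 and C7 each carry a carbonyl oxygen, O10 on C5 and O6 on C7, and a double bond joins C3 and C4. C4 carries a benzene ring and C3 carries one hydrogen. That benzene ring has, ortho to C4, an acetamide group whose nitrogen also bears a methyl group.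

The product side is two molecules. Cutting O1-C5 and C5-C7 frees C5 with O10 attached, and that pair is carbon monoxide, `[C-:5]#[O+:10]`. C5-O10 rises to a triple bond, drawn with a formal minus charge on C5 and a formal plus charge on O10. The remaining atoms open into a chain, `CC(=O)N(C)c1ccccc1[C:4](=[O:1])[CH:3]=[C:7]=[O:6]`. O1-C4 rises to a double bond, which makes C4 a ketone carbon attached to the benzene ring. C3-C4 drops to a single bond. C3-C7 rises to a double bond, and C7 now holds two double bonds, one to C3 and one to O6, as the ketene end of the chain.

Geometries, harmonic frequencies and energies are all computed at B3LYP-D3(BJ)/def2-SVP in the gas phase; both reaction energies are taken between the separate, relaxed molecules of the two sides, the reactant side's energy being taken off the product side's; the class is one in which one molecule becomes two; each species counts as an ideal gas at 1 atm, 298.15 K. This step's reaction energy is 21.8 kcal/mol in electronic energy and 6.0 kcal/mol in free energy: a correction of -15.8 kcal/mol. One molecule ends as two, so vibration has turned into free motion: the entropy term alone comes to -12.9 kcal/mol; zero-point energy and thermal enthalpy make up the other -2.9 kcal/mol of the correction. Over all 8,144 computed steps in which one molecule becomes two, whatever their class, none larger than 24 non-hydrogen atoms, the corrections centre on a median of -15.1 kcal/mol, with four in five between -17.1 kcal/mol and -13.3 kcal/mol; for a similar step of a class not counted here: take 15.1 kcal/mol off its electronic reaction energy; margin 2.0 kcal/mol. That margin comes from the steps counted, most of which lose a small molecule, and does not hold for every class: many steps that split a molecule take off about 18 kcal/mol. Set apart as this class, 350 counted steps show a median correction of -15.7 kcal/mol, with -16.2 kcal/mol to -14.9 kcal/mol for four in five; the step told here stands inside that range. For a further step of the class: take 15.7 kcal/mol off its electronic reaction energy to obtain the one in free energy; margin 0.8 kcal/mol, that range's farthest reach from its median; both margins are on the correction between the two kinds of energy, neither on the level's own error. This step by the coarser rule: 6.7 kcal/mol, against 6.0 kcal/mol from the calculation, a gap of 0.7 kcal/mol, inside that rule's margin of 2.0 kcal/mol. The class's rule on this step: 21.8 kcal/mol less 15.7 kcal/mol gives 6.1 kcal/mol, 0.1 kcal/mol from the computed 6.0 kcal/mol, inside the class's margin of 0.8 kcal/mol; of the two the class's rule lands nearer. On the same geometries the more reliable ωB97M-V/def2-TZVP gives this step an electronic reaction energy of +13.4 kcal/mol. In free energy that makes -2.4 kcal/mol, which is downhill, not uphill.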